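`FC(F)(F)[C:2]#[N+:6][O-:5].O=C1CCC[CH:4]=[C:1]1F>>O=C1CCC[C@H:4]2[C:2](C(F)(F)F)=[N:6][O:5][C@@:1]12F`

`C=C[C:2]#[N+:6][O-:5].O=C1CCC[CH:4]=[C:1]1F>>C=C[C:2]1=[N:6][O:5][C@@:1]2(F)C(=O)CCC[C@@H:4]12`

The two reactions drawn here belong to one class: read from left to right, each is a 1,3-dipolar cycloaddition of a nitrile oxide to an alkene.

Both reactions start from the same alkene, `O=C1CCC[CH:4]=[C:1]1F`, a six-membered cyclic ketone. Its ring double bond joins C4, which carries one hydrogen, to C1, which carries the fluorine and is bonded to the carbonyl carbon; three methylene groups complete the ring between C4 and that carbonyl carbon. The other partner in each case is a nitrile oxide, with a triple bond between C2 and N6, a formal positive charge on N6 and a formal negative charge on O5: `FC(F)(F)[C:2]#[N+:6][O-:5]` in the trifluoromethyl member and `C=C[C:2]#[N+:6][O-:5]` in the vinyl member.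

In both members two bonds form, C2-C4 and O5-C1, and no bond breaks outright. C2-N6 drops to a double bond, C4-C1 drops to a single bond, and the product is drawn with no formal charges.

The one group that is changed stands directly on C2, an atom that gains a bond. It is a trifluoromethyl group in the trifluoromethyl member and a vinyl group in the vinyl member, whose own carbon-carbon double bond is drawn unchanged in the product.

The products are `O=C1CCC[C@H:4]2[C:2](C(F)(F)F)=[N:6][O:5][C@@:1]12F` and `C=C[C:2]1=[N:6][O:5][C@@:1]2(F)C(=O)CCC[C@@H:4]12`. In each, a new five-membered isoxazoline ring of C1, C4, C2, N6 and O5 is fused through C4-C1 to the six-membered ketone ring.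

Every barrier below is an electronic energy in the gas phase; the zero of both barriers is the separated molecules; gaps of 1.0 kcal/mol or less are left uncalled; the energies at both levels rest on the geometries optimised at B3LYP-D3(BJ)/def2-SVP.

At B3LYP-D3(BJ)/def2-SVP one finds a barrier of 7.1 kcal/mol for the trifluoromethyl member and of 8.7 kcal/mol for the vinyl member: the two lie 1.6 kcal/mol apart, and the trifluoromethyl member has the lower barrier.

At ωB97M-V/def2-TZVP, the trifluoromethyl member has a barrier of 13.0 kcal/mol and the vinyl member one of 13.9 kcal/mol: the two lie 0.9 kcal/mol apart, too close to call.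

The trifluoromethyl member's barrier moves by +5.9 kcal/mol from B3LYP-D3(BJ)/def2-SVP to ωB97M-V/def2-TZVP, the vinyl member's by +5.2 kcal/mol; the vinyl member's barrier less the trifluoromethyl member's makes a gap of +1.6 kcal/mol before the change and of +0.9 kcal/mol after, a move of 0.7 kcal/mol.

Among 781 counted pairs that 884 reactions of the class form, the same change of level moves a barrier by 4.8 kcal/mol in the median and a pair's gap by 0.3 kcal/mol, sizes without sign; eight of ten gaps move by 0.6 kcal/mol or less; among the 445 pairs with a called gap at B3LYP-D3(BJ)/def2-SVP the order is the same at ωB97M-V/def2-TZVP for 409, the other way round for none and too close to call for 36; the count holds this pair too.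

Turning to a further pair of the class, the gap at B3LYP-D3(BJ)/def2-SVP carries over to ωB97M-V/def2-TZVP as it is, within 0.6 kcal/mol in eight cases of ten; the barriers themselves move at least twice as far: 4.8 kcal/mol in the median against 0.3 kcal/mol; these numbers are on the change of level alone, not on how true either level is.

With 0.7 kcal/mol, the move of this pair's gap lies beyond the 0.6 kcal/mol that eight of ten keep; the pair's order, called at B3LYP-D3(BJ)/def2-SVP, comes too close to call at ωB97M-V/def2-TZVP.

How often such an estimate holds was counted on some computed cases of the class; for further cases it may hold less often.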